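`C[N:8]=[C:7]=O.O[CH:9]=[CH2:4]`

At the saddle point of this step the reacting atoms form a ring of four: C7 and N8 come from `CN=C=O`, C9 and C4 from `C=CO`. We put the whole step on the board as `C[N:8]=[C:7]=O.O[CH:9]=[CH2:4]>>C[N:8]1[C:7](=O)[CH:9](O)[CH2:4]1`. C7-C9 forms. N8-C4 forms. C9-C4 drops to a single bond, and N8-C7 drops to a single bond. In the drawn product, C7 keeps its oxygen, C9 carries the hydroxyl group and N8 carries the methyl group, and the four atoms now make a closed ring.

We optimise the saddle point and the minima on both sides of it at B3LYP-D3(BJ)/def2-SVP in the gas phase. Two further levels, B3LYP/def2-SVP and M06-2X/def2-TZVP, enter as single points on those geometries. So we have questions to put to the calculation. How high is the barrier at the level of the geometries? What does each single point give? And how far does each of those numbers differ from the first one?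

What follows is electronic energy at B3LYP-D3(BJ)/def2-SVP in the gas phase wherever nothing else is named, with each barrier counted from the separated molecules. For the level of the geometries, the calculation gives a 41.8 kcal/mol barrier in electronic energy above the separated molecules at B3LYP-D3(BJ)/def2-SVP in the gas phase. Now the single points, one at a time. The first comes to a 46.5 kcal/mol barrier in electronic energy above the separated molecules at B3LYP/def2-SVP//B3LYP-D3(BJ)/def2-SVP in the gas phase. The second comes to a 45.3 kcal/mol barrier in electronic energy above the separated molecules at M06-2X/def2-TZVP//B3LYP-D3(BJ)/def2-SVP in the gas phase.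

We now write the differences beside these barriers, taking the single points in the same order. Going from B3LYP-D3(BJ)/def2-SVP to B3LYP/def2-SVP//B3LYP-D3(BJ)/def2-SVP, in electronic energy in the gas phase, raises the barrier, counted from the separated molecules, by 4.6 kcal/mol. For the second single point, going from B3LYP-D3(BJ)/def2-SVP to M06-2X/def2-TZVP//B3LYP-D3(BJ)/def2-SVP, in electronic energy in the gas phase, raises the barrier, counted from the separated molecules, by 3.5 kcal/mol.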